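Which bonds have to be made and which have to be broken in `O=[C:5]1[O:10][C@@H:6]2[CH:11]=[CH:8][C@@:3]1(C(F)(F)F)[CH:7]=[C:2]2Br>>O=[C:5]=[O:10].FC(F)(F)[c:3]1[cH:8][cH:11][cH:6][c:2](Br)[cH:7]1`? Two bonds break, C3-C5 and C6-O10, and no bond forms between atoms that were apart. As drawn, from left to right, this step is a retro-Diels-Alder loss of carbon dioxide from the bicyclic adduct of a 2-pyrone and an alkyne.

Take the reactant label by label, and keep your finger on the drawing as you go. C3 and C6 are the two bridgeheads, and three bridges of two atoms each run between them. One bridge is C5 and O10: C5 is a carbonyl carbon bonded to C3 and to O10, and O10 is the ring oxygen bonded to C6, so this bridge is a cyclic ester. The second bridge is C8 and C11, joined by a double bond, with C8 on C3 and C11 on C6. The third bridge is C7 and C2, also joined by a double bond, with C7 on C3 and C2 on C6. How large are the rings? Every ring you can trace in this bicycle has six members.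

What does the step bear at its reacting atoms? C3, one end of C3-C5, carries the trifluoromethyl group and no hydrogen. C6, one end of C6-O10, carries one hydrogen. C5 carries its carbonyl oxygen. Next to C6 stands C2, which carries the bromine atom. C7, the neighbour of both C3 and C2, carries a hydrogen, and C8 and C11 carry one hydrogen each. Do the two substituents take part in the bond breaking? C3 keeps the trifluoromethyl group and C2 keeps the bromine atom: neither group stands on a bond that breaks.

And what comes out at the other end? C5 and O10 leave with the carbonyl oxygen as carbon dioxide, and C5-O10 rises to a double bond. The six carbons left behind, C3, C8, C11, C6, C2 and C7, make up a benzene ring, the other product. Walk round that ring and you find the trifluoromethyl group on C3 and the bromine atom on C2, with C7 as the one ring carbon between them, so the two groups stand meta to each other. C3-C8, C3-C7, C11-C6 and C6-C2, single bonds in the reactant, gain double-bond character. C8-C11 and C7-C2 start as the two drawn double bonds and end as ring bonds of that benzene ring.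

Energies are electronic, at B3LYP-D3(BJ)/def2-SVP in the gas phase, counted from the minimum at the reactant end of the path; how far a bond has come means the share made of its change in Wiberg bond order between the path's two ends. 15.5 kcal/mol up to the saddle point, -55.7 kcal/mol from end to end of the path. The saddle point in numbers: C3-C5 1.82 Å (bond order 0.58) and C6-O10 1.89 Å (bond order 0.46). At the saddle point the two breaking bonds have come 41% of their way on the mean; its class, 372 steps computed alike, has a median of 39%, with eight of ten from 36% to 41%: this step lies at the upper edge of that span, within a point of its end. These steps split at their median reaction energy, -53.4 kcal/mol: the more downhill half has its saddle points at a median of 39%, the other half at 39%: within a point of each other: in this class the two halves do not part; this step is of the more downhill half. Its class beside two others computed alike, in the order of their median reaction energies; each gives that median and the median of how far the bonds have come at the saddle points: this step's own class, 372 steps: -53.4 kcal/mol, 39%; 235 steps of the kind a transfer of two hydrogens from an amine borane to a carbonyl group: -17.5 kcal/mol, 38%; 213 steps of the kind a 1,5-shift of an acyl group between the two oxygens of an enol ester of a 1,3-dicarbonyl compound: +0.2 kcal/mol, 50%. In 0 of every 100 steps of this step's class the bond that stands in C3-C5's place is further along at the saddle point than the one in C6-O10's, in 83 the other way round; in 17 the two are level or no call can be made; for this step no call can be made. Within 3 points of the median of this step's class: there lie eight of ten or more of its steps, and so much a next step of the class has to allow for.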